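`C[c:3]1[n:1][n:6][n:7](C2CCCC2)[n:9]1`

C3-N1 and N7-N6 are the two bonds that have to break, and nothing new has to be made between atoms that start out unbonded: C3-N9 and N6-N1 are already there and gain bond order. Whole step, labels on: `C[c:3]1[n:1][n:6][n:7](C2CCCC2)[n:9]1>>C[C:3]#[N+:9][N-:7]C1CCCC1.[N:1]#[N:6]`. One molecule goes in, two come out.

Reactant: `C[c:3]1[n:1][n:6][n:7](C2CCCC2)[n:9]1`, a tetrazole, so a ring of five atoms, one carbon and four nitrogens. Note to self, walk the ring by label: C3, N1, N6, N7, N9, then back to C3. C3 is the only ring carbon and carries the methyl group. N7 carries the cyclopentyl group, attached through one carbon of that saturated ring. N1, N6 and N9 carry no substituent. The two substituted ring atoms are not neighbours: N9 sits between them on one side of the ring, N1 and N6 on the other.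

Now the cuts. C3-N1 breaks at the methyl-bearing carbon, and N7-N6 breaks at the cyclopentyl-bearing nitrogen. That takes N1 and N6 out of the ring as a bonded pair, and they leave as dinitrogen, `[N:1]#[N:6]`, with N6-N1 drawn as a triple bond. No substituent goes with them.

What stays behind is an open chain of C3, N9 and N7, the nitrile imine `C[C:3]#[N+:9][N-:7]C1CCCC1`. C3-N9 is drawn there as a triple bond, N9 has a formal positive charge and N7 a formal negative charge. The bond between N7 and N9 is drawn single on both sides. Neither group moves: the methyl group stays on C3 and the cyclopentyl group stays on N7, so they end up on the two ends of the chain.

A card of this reaction's class is counted over 39 reactions that we have computed ourselves, each with a path that joins its two ends; each is, as drawn, a loss of dinitrogen from a 2,5-disubstituted tetrazole to a nitrile imine; all of them have an acceptor group, an alkyl group or a substituted alkyl group as their varied group. Energies are electronic energies at ωB97M-V/def2-TZVP//B3LYP-D3(BJ)/def2-SVP in the gas phase; a barrier counts from the minimum at the reactant end of the path. Eight of ten barriers of the card lie between 45.7 kcal/mol and 52.9 kcal/mol; the median is 51.5 kcal/mol. How far such an estimate carries, the members show: left out in turn and given the median of the others, they are missed by 2.3 kcal/mol on the mean; for 79% of them the estimate lies within two kcal/mol. This reaction's own estimate, made without it, is 51.5 kcal/mol. Its calculated barrier is 51.4 kcal/mol. Among the card's barriers this one lies inside the span that holds eight of ten. At 0.1 kcal/mol too high, the estimate's miss is smaller than the card's mean error of 2.3 kcal/mol. At the saddle point, for C3-N1 the card's middle eight tenths run from 1.78 Å to 1.83 Å, the card's estimate is 1.81 Å, the calculated length 1.82 Å; for N7-N6 the card's middle eight tenths run from 2.13 Å to 2.26 Å, the card's estimate is 2.16 Å, the calculated length 2.15 Å. By how far its bonds have changed, this is a late transition state.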